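`C[Si](C)(C)[C@@H:7]1[C:5](=O)[CH:9]=[C:4]1C(F)F>>C[Si](C)(C)/[CH:7]=[C:4](\C(F)F)[CH:9]=[C:5]=O`

`C[Si](C)(C)[C@@H:7]1[C:5](=O)[CH:9]=[C:4]1F>>C[Si](C)(C)/[CH:7]=[C:4](\F)[CH:9]=[C:5]=O`

As drawn, from left to right, either reaction is an electrocyclic ring opening of a cyclobutenone to a vinylketene.

What stays the same in both reactions is the frame. Each starting molecule is a four-membered ring holding a ketone, one carbon-carbon double bond and a trimethylsilyl group. In the ring, C5 is the ketone carbon, C7 carries the trimethylsilyl group and one hydrogen, C9 carries one hydrogen, and C4 carries the group that varies. C9 and C4 are the two ends of the ring double bond. The ring opens at C5-C7, the one bond that breaks, and no new bond forms between atoms that were apart. In the same step, C4-C7 rises to a double bond, C5-C9 rises to a double bond, and C9-C4 drops to a single bond. One group is changed: the difluoromethyl member has a difluoromethyl group on C4, and the fluoro member has a single fluorine atom there. C4 is no end of the bond that breaks; it is bonded to C7, which is such an end. Each product is an open chain: C7 joined to C4 by a double bond, then C9, then C5 as the ketene carbon with its oxygen.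

The numbers compared are electronic energies in the gas phase; each structure is the one optimised at B3LYP-D3(BJ)/def2-SVP, whatever the level of its energy; the two barriers have the same kind of zero: the reactant at its lowest located minimum; two barriers that lie 1.0 kcal/mol or less apart count as too close to call. The barriers at B3LYP/def2-SVP are 26.1 kcal/mol for the difluoromethyl member and 20.6 kcal/mol for the fluoro member: the two lie 5.5 kcal/mol apart, and the fluoro member has the lower barrier. At B3LYP-D3(BJ)/def2-SVP one finds a barrier of 26.1 kcal/mol for the difluoromethyl member and of 20.8 kcal/mol for the fluoro member, a gap of 5.3 kcal/mol with the fluoro member as the lower. The barriers move by 0.0 kcal/mol for the difluoromethyl member and by +0.2 kcal/mol for the fluoro member between B3LYP/def2-SVP and B3LYP-D3(BJ)/def2-SVP; taken as the fluoro member's barrier less the difluoromethyl member's, the gap is -5.5 kcal/mol at B3LYP/def2-SVP and -5.3 kcal/mol at B3LYP-D3(BJ)/def2-SVP, a move of 0.2 kcal/mol. Among 350 counted pairs that 307 reactions of the class form, the sizes of the moves have these medians: 0.6 kcal/mol for a barrier, 0.3 kcal/mol for a gap; for eight of ten gaps the move is 0.7 kcal/mol or less; 221 of the pairs have a gap that is called at B3LYP/def2-SVP: at B3LYP-D3(BJ)/def2-SVP the order is kept in 211 of these, turned round in none and too close to call in 10; the count takes in this pair too. Where a further pair of the class comes in, carry the gap over from B3LYP/def2-SVP to B3LYP-D3(BJ)/def2-SVP unchanged and allow 0.7 kcal/mol, which covers eight cases of ten; a barrier by itself moves by 0.6 kcal/mol in the median, at least twice as far as a gap (0.3 kcal/mol); none of these numbers says how accurate either level is. The gap of this pair moves by 0.2 kcal/mol, which lies within the 0.7 kcal/mol that covers eight cases of ten; the pair's order holds: the fluoro member has the lower barrier at B3LYP/def2-SVP and at B3LYP-D3(BJ)/def2-SVP.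

How often such an estimate holds was counted on some computed cases of the class; for further cases it may hold less often.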